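Which bonds change in the step `C/[C:11]([CH:8]=[CH2:3])=[CH:1]/[CH:5]=[CH:7]\[CH3:6]>>C[C:11](=[CH:8]/[CH3:3])/[CH:1]=[CH:5]\[CH:7]=[CH2:6]`, and what barrier does the calculation give for it?

The reacting atoms are the two ends of an open carbon chain. C6 is a methyl carbon that carries H6 and two further hydrogens, and it is bonded to C7, which bears one hydrogen. C3 is a methylene end with two hydrogens, and it is bonded to C8, which also bears one hydrogen. Between these ends the chain runs C3, C8, C11, C1, C5, C7, C6, seven carbons in a row, with no ring anywhere. The one branch is a methyl group on C11, the chain atom next to C8, while C1 and C5 each bear one hydrogen. The reactant `[CH2:3]=[CH:8]/[C:11](C)=[CH:1]\[CH:5]=[CH:7]/[CH3:6]` is a triene: as drawn, its double bonds are C8-C3, C1-C11 and C7-C5, and single bonds alternate with them along the chain.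

As drawn, from left to right, this step is a [1,7]-sigmatropic hydrogen shift.

The H6-C6 bond breaks and the H6-C3 bond forms. No carbon-carbon bond forms or breaks in the step, and the seven-carbon chain stays intact. Each of C8-C3, C1-C11 and C7-C5 drops to a single bond. Each of C11-C8, C5-C1 and C6-C7 rises to a double bond. The product `[CH2:6]=[CH:7]/[CH:5]=[CH:1]\[C:11](C)=[CH:8]/[CH3:3]` is again a triene, with a new methyl carbon at C3, which now bears the former H6, and a new methylene end at C6.

Geometries from B3LYP-D3(BJ)/def2-SVP; on them electronic energies in the gas phase, barriers from the reactant at its lowest located minimum. This step's barrier reads 24.3 kcal/mol at B3LYP-D3(BJ)/def2-SVP and 30.2 kcal/mol at ωB97M-V/def2-TZVP, a move by +5.9 kcal/mol. The 151 steps of its class computed alike show +6.5 kcal/mol in the median for that change, eight of ten between +5.7 kcal/mol and +7.3 kcal/mol: this step lies inside that span. The barrier at B3LYP-D3(BJ)/def2-SVP with the class's median added came within 0.8 kcal/mol of the barrier at ωB97M-V/def2-TZVP in eight of ten or more of these steps: allow for as much on a next step of the class. Held against this step: the sum, 30.8 kcal/mol, lies 0.6 kcal/mol from the barrier at ωB97M-V/def2-TZVP, 30.2 kcal/mol: inside the allowance.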